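The bonds to be made and broken can be read off the reaction as drawn, `c12cc(Cl)ccc2c(/[CH:6]=[N:11]/c2ccc(F)cc2)c(Cl)[nH]1.C1[CH:8]=[C:9](CCO1)[N:1]1[C@@H](CCC1)[C:2](=O)[OH:7]>>c1([C@H:6]([NH:11]c2ccc(cc2)F)[C@H:8]2/[C:9](CCOC2)=[N+:1]2/[C@H]([C:2]([O-:7])=O)CCC2)c([nH]c2cc(Cl)ccc12)Cl`: C6-C8 and N11-H7 form, and H7-O7 breaks. As drawn, the step is an addition of a proline enamine to an imine. In the reactants C6 is the imine carbon, N11 bears the fluorinated aryl ring, and C8 and C9 are the two carbons of the enamine double bond, with N1 on C9. H7 stands on O7 of the acid group in the reactants and on N11 in the product. In the drawn structures C9-C8 drops to a single bond, N1-C9 becomes a double bond, and N11-C6 turns into a single bond. The product carries a formal positive charge on N1 and a formal negative charge on O7.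

How high is the barrier of this step? What does that number become when the kind of energy changes, and what when the count begins at another zero?

For the numbers that follow, energies are gas-phase electronic energy, counted from the separate molecules, unless noted. Behind both geometries and energies stands OrbMol v2 (a neural network potential). In these terms the step has a barrier that comes to 3.9 kcal/mol in electronic energy above the separated molecules. The path started from a single starting conformer.

The kind of energy is the next thing to vary. The treatment of low modes after Grimme gives each vibration an entropy between that of a harmonic oscillator and that of a free rotor, closer to the rotor the softer the vibration, while zero-point energy and enthalpy stay harmonic. Free energy (298 K and 1 atm, Grimme's treatment of low modes) in place of electronic energy raises the barrier counted from the separated molecules by 17.1 kcal/mol. The step then has a barrier that comes to 21.0 kcal/mol in free energy above the isolated molecules.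

The zero of the count is open to choice as well: for two partners the count can begin at the isolated molecules or at the pair that they form. The electronic barrier is 14.7 kcal/mol higher from the two partners' complex than from the isolated molecules. On that second zero this step has a barrier that comes to 18.6 kcal/mol in electronic energy above the complex of the two partners. The same saddle point also carries a barrier that comes to 19.8 kcal/mol in free energy above the two partners' complex.

What of the product side? This step has a reaction energy of 4.8 kcal/mol in electronic energy from the first minimum to the last (a count that starts at the reactant complex). The potential approximates ωB97M-V/def2-TZVPD. A shift fitted to DFT on steps of this kind lowered the energy of the saddle point by three tenths of a kcal/mol.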